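Let us look at the groups before anything moves. The step on the board is `CO/[CH:6]=[CH:8]/[CH:7]=[CH:5]/C.FC[CH:2]=[O:3]>>CO[C@@H:6]1[CH:8]=[CH:7][C@H:5](C)[O:3][C@H:2]1CF`. The methoxy group sits on C6 at one end of the diene, and the methyl group sits on C5 at the other end. On the aldehyde, a fluoromethyl group sits on the carbonyl carbon C2, which carries O3.

The step drawn here, read from left to right, is a hetero-Diels-Alder reaction of a diene with a heterodienophile.

Two bonds form, C6-C2 and C5-O3. C8-C7 rises to a double bond, C6-C8 and C7-C5 drop to single bonds, and C2-O3 drops to a single bond. At the transition state the reacting atoms form a ring of six atoms, and the path is exo.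

What should we expect from these structures? The forecaster reasoned that the methoxy group and the fluoromethyl group should give the two partners a good electronic match. The forecaster argued that a carbonyl partner should still be reluctant because its carbon-oxygen pi bond is strong. The forecaster judged that the barrier should reflect both effects. For the overall energy, the forecaster reasoned that trading two pi bonds for two sigma bonds should be quite favourable. The forecaster thought that ring formation and the three substituents on the ring should pay some of that back. The forecaster concluded that the reaction should be moderately exothermic.

Now we need an energy on the board. Energies are given in electronic energy at ωB97M-V/def2-TZVP//B3LYP-D3(BJ)/def2-SVP in the gas phase and a barrier is counted from the separated molecules, unless something else is named. The saddle point stands at a 25.8 kcal/mol barrier in electronic energy above the separated molecules at ωB97M-V/def2-TZVP//B3LYP-D3(BJ)/def2-SVP in the gas phase. The blind forecast of 24.0 kcal/mol for the barrier in electronic energy above the separated molecules at ωB97M-V/def2-TZVP//B3LYP-D3(BJ)/def2-SVP in the gas phase was 1.8 kcal/mol too low, which counts as a hit.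

We can now hold the structures still and change the method. Level after level on the same structures (the saddle point and the minima on both sides, from B3LYP-D3(BJ)/def2-SVP), the barrier in electronic energy above the separated molecules in the gas phase reads 20.2 kcal/mol at B3LYP-D3(BJ)/def2-SVP, 24.1 kcal/mol at B3LYP-D3(BJ)/def2-TZVP, 24.3 kcal/mol at ωB97X-D/def2-SVP and 25.8 kcal/mol at ωB97M-V/def2-TZVP. Two of those steps deserve a line of their own. From B3LYP-D3(BJ)/def2-SVP to B3LYP-D3(BJ)/def2-TZVP//B3LYP-D3(BJ)/def2-SVP the barrier, counted from the separated molecules, rises by 3.9 kcal/mol; both barriers are in electronic energy in the gas phase. Beside it, from B3LYP-D3(BJ)/def2-SVP to ωB97X-D/def2-SVP//B3LYP-D3(BJ)/def2-SVP the barrier, counted from the separated molecules, rises by 4.1 kcal/mol; both barriers are in electronic energy in the gas phase.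

Where does the step lead? The path closes on a reaction energy that comes to -20.6 kcal/mol in electronic energy between the minima at the two ends of the path at ωB97M-V/def2-TZVP//B3LYP-D3(BJ)/def2-SVP in the gas phase. We also write down a reaction energy that comes to -15.7 kcal/mol in electronic energy between the minima at the two ends of the path at B3LYP-D3(BJ)/def2-SVP in the gas phase. The step has a reaction energy that comes to -25.6 kcal/mol in electronic energy between the separate, relaxed molecules of the two sides at ωB97M-V/def2-TZVP//B3LYP-D3(BJ)/def2-SVP in the gas phase. The blind forecast of -14.0 kcal/mol for the reaction energy in electronic energy between the separate, relaxed molecules of the two sides at ωB97M-V/def2-TZVP//B3LYP-D3(BJ)/def2-SVP in the gas phase was 11.6 kcal/mol too high.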